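In `C=[C:8]([O:2]C)[C:5](O)=[C:7]=[O:1]>>C=[C:8]=[C:5](O)[C:7](=[O:1])[O:2]C` the bond to be made is O2-C7 and the bond to be broken is C8-O2. In this step, as in every member of its class, a carbon-oxygen bond forms, a carbon-oxygen bond breaks, a carbon-carbon single bond becomes a double bond and a carbon-carbon double bond becomes a single bond; the members are steps that start from one molecule, all from two public data sets and recomputed here. For the class it counts which bonds change and which of them share an atom, nothing else in the molecule; no member has more than 10 non-hydrogen atoms. The reactant is a ketene: C7 stands in two double bonds, one to the terminal oxygen O1 and one to C5. C5 carries a hydroxyl group and is joined by a single bond to C8. C8 bears a terminal methylene group through a double bond and a methoxy group through O2, so that C8 is the attachment point of the oxygen that has to change its carbon partner. In the carbon chain, with C5 as its middle atom, C5-C7 drops to a single bond and C5-C8 rises to a double bond. At the saddle point O2, C7, C5 and C8 form a ring of four atoms, and O1 lies outside it. The product is an allene that carries a methyl ester group: C8 is now the central allene carbon, double-bonded to the methylene carbon and to C5, and C7 is the ester carbon, bearing O1 as its carbonyl oxygen and O2 as its methoxy oxygen. Measured from the minimum at the reactant end of the path, the two barriers share one level, B3LYP-D3(BJ)/def2-SVP in the gas phase, which also gave geometries and harmonic frequencies; in this class one molecule passes through the saddle point. At absolute zero the vibrations still hold energy, the zero-point energy; its change up to the saddle point corrects the electronic barrier. With zero-point energy the barrier of this step reads 34.7 kcal/mol, in electronic energy 36.7 kcal/mol: they differ by the correction, -2.0 kcal/mol. Counted over 284 of the class's steps, the correction has a median of -2.5 kcal/mol; the middle four fifths reach from -3.2 kcal/mol to -1.6 kcal/mol; the step told here lies inside that range. With 2.5 kcal/mol taken off, the electronic barrier met the barrier with zero-point energy within 0.9 kcal/mol in at least four of five counted steps; the same serves for a further step of the class. Tried on this step: 36.7 kcal/mol with 2.5 kcal/mol taken off comes to 34.2 kcal/mol; the calculation gives 34.7 kcal/mol: 0.5 kcal/mol off, inside the margin.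

How often such an estimate holds was counted on some computed cases of the class; for further cases it may hold less often.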